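Which bonds have to be made and broken, and between which labelled atoms, in the step `C[Si](C)(C)C[N:4]=[N+:8]=[N-:1].C[C:5]#[C:3]Br>>C[Si](C)(C)C[n:4]1[n:8][n:1][c:3](Br)[c:5]1C`? The step drawn here, read from left to right, is a 1,3-dipolar cycloaddition of an azide to an alkyne. The bonds to be made are N4-C5 and N1-C3, and none is drawn as broken outright: N4-N8, N8-N1 and C5-C3 still join the same atoms in the product, as bonds of its ring. The azide is a chain of three nitrogen atoms, N4, N8 and N1, with a positive formal charge on N8 and a negative one on N1. N4 is the substituted end of that chain: it bears a methylene group, which in turn bears a trimethylsilyl group. N1 is the bare terminal nitrogen. In the alkyne, the triple bond joins C5 and C3. C5, the partner of N4, bears a methyl group; C3, the partner of N1, bears a bromine atom. The product is a neutral triazole, a five-membered ring of three nitrogen and two carbon atoms, with no formal charges left. Barriers are told in electronic energy, at B3LYP-D3(BJ)/def2-SVP; nothing was optimised in a solvent model: the gas-phase geometries are kept, and the energy in such a model is computed on them as they are; each barrier stands above the separated molecules. This step's barrier is 16.1 kcal/mol in a conductor-like polarizable continuum model of acetonitrile and 14.9 kcal/mol in the SMD (solvation model based on density) continuum model of acetonitrile: the change of model shifts the barrier by -1.2 kcal/mol. With 465 steps of this class counted, a median shift of -1.1 kcal/mol is found, and a span of -1.3 kcal/mol to -0.8 kcal/mol for eight of ten; this step belongs to those counted and lies within that span. As for a further step of this class, take 1.1 kcal/mol off its barrier in the conductor-like model of acetonitrile to estimate the one in the SMD model of acetonitrile; the margin that goes with the estimate is 0.3 kcal/mol (so far does the span reach from its median); the margin is as wide as the shift scatters in the class and says nothing of a model's accuracy. Taking this step as the case, 16.1 kcal/mol less 1.1 kcal/mol is 15.0 kcal/mol; in the SMD model of acetonitrile the calculation finds 14.9 kcal/mol; the two lie 0.1 kcal/mol apart, inside the margin; without the 1.1 kcal/mol of the rule the gap is 1.2 kcal/mol.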